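Question: in the step `COC(=O)C[C:3]#[N+:2][S-:8].c1cc([CH:5]=[CH2:4])co1>>COC(=O)C[C:3]1=[N:2][S:8][C@H:5](c2ccoc2)[CH2:4]1`, which bonds change between which labelled atoms, and what barrier does the calculation give for it?

Two bonds have to be made, C3-C4 and S8-C5, while C3-N2 drops to a double bond and C4-C5 drops to a single bond. The step drawn here, read from left to right, is a 1,3-dipolar cycloaddition of a nitrile sulfide to an alkene.

The first partner, `COC(=O)C[C:3]#[N+:2][S-:8]`, holds the chain C3, N2, S8, drawn with a triple bond between C3 and N2 and a single bond from N2 to S8. N2 carries the formal positive charge and S8 the formal negative charge. C3 bears one substituent, a methylene group that leads on to a methyl ester. The second partner, `[CH2:4]=[CH:5]c1ccoc1`, is a furan with a vinyl group on a ring carbon that is not bonded to the ring oxygen. In the vinyl group, C5 is the inner carbon, bearing one hydrogen and the furan ring, and C4 is the outer carbon, a methylene end. The furan ring and the ester group stand unchanged on both sides of the arrow. The partners join end to end: C3 bonds to the methylene end C4, and S8 bonds to C5, the carbon with the furan ring.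

The product, `COC(=O)C[C:3]1=[N:2][S:8][C@H:5](c2ccoc2)[CH2:4]1`, holds a new five-membered ring with a nitrogen and a sulfur atom side by side. The formal charges are gone, and C5 is now a stereocentre, drawn with one configuration, bearing the furan ring, one hydrogen, S8 and C4.

Electronic energies in the gas phase, barriers from the complex of the two partners; both levels on geometries from B3LYP-D3(BJ)/def2-SVP. Counted from the separated molecules this step's barrier at B3LYP/def2-SVP is 10.6 kcal/mol: the two first bind to a complex 2.8 kcal/mol below them, and it is from that complex that the climb to the saddle point starts; so the barriers here count from it. The depth of the complex is no sharp number here: in a double-zeta basis close partners borrow each other's basis functions, and that lowers both the complex and the transition state by a few kcal/mol against the separated molecules. The barrier of this step: 13.4 kcal/mol at B3LYP/def2-SVP; 13.6 kcal/mol at B3LYP-D3(BJ)/def2-SVP; the move, +0.2 kcal/mol. The 667 steps of its class computed alike show -2.7 kcal/mol in the median for that change, eight of ten between -3.8 kcal/mol and -1.2 kcal/mol: this step lies over the upper end of that span. For a next step of this class computed alike: add the class's median to the barrier at B3LYP/def2-SVP and allow for 1.5 kcal/mol: in eight of ten or more of these steps the sum lay that near the barrier at B3LYP-D3(BJ)/def2-SVP. For this step the sum did not come within the allowance: 10.7 kcal/mol, 2.9 kcal/mol from its barrier at B3LYP-D3(BJ)/def2-SVP; taken as it is, the barrier at B3LYP/def2-SVP misses that at B3LYP-D3(BJ)/def2-SVP by 0.2 kcal/mol; this step is itself among the 667 steps counted.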